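Start with the groups on the reacting atoms, as you see them in `C/[N+:7]([CH2-:3])=[CH:2]/C#N.CS(=O)(=O)/[CH:6]=[CH:5]/C>>CS(=O)(=O)[C@H:6]1[C@@H:2](C#N)[N:7](C)[CH2:3][C@@H:5]1C`. What sits on the nitrogen? N7 bears a methyl group and two carbons: C3, a bare methylene end with a formal minus charge, and C2, joined to N7 by a double bond and carrying a cyano group and one hydrogen. N7 itself has the formal plus charge. You are looking at a chain of three atoms, C3, N7 and C2, with the formal charges on C3 and N7.

And the other partner? Its double bond joins C6 and C5. C6 carries a methylsulfonyl group and one hydrogen, and C5 carries a methyl group and one hydrogen.

Now compare the two sides. Which new bonds do you find in the product? C2 is bonded to C6, so the carbon with the cyano group and the carbon with the sulfur group become neighbours. C3 is bonded to C5, so the methylene carbon becomes the neighbour of the carbon with the methyl group. Walk round the product: N7, C2, C6, C5, C3 and back to N7. That is a ring of five atoms, and its nitrogen is neutral. What happens to the substituents? Each stays where it was: cyano on C2, sulfonyl on C6, methyl on C5, methyl on N7. The drawing gives C2, C6 and C5 a defined configuration, and C3 has its two hydrogens on both sides.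

All of this happens in one step, over one saddle point, and that saddle point is the exo transition state. How high is the pass?

Energies are electronic, at B3LYP-D3(BJ)/def2-SVP; the barrier is counted from the complex of the two partners; each number in a solvent rests on single points at the gas-phase geometries and is set against the gas phase; 0.5 kcal/mol or less counts as about the same. For this exo transition state the calculation finds a barrier of 14.5 kcal/mol in the gas phase. In the conductor-like model acetonitrile lowers the barrier by 6.9 kcal/mol and toluene lowers it by 3.4 kcal/mol. In SMD acetonitrile lowers the barrier by 6.6 kcal/mol and toluene lowers it by 2.7 kcal/mol. The two continuum models part most for toluene: SMD gives a barrier 0.7 kcal/mol higher than the conductor-like model. Charges are IAO charges. The labelled atoms are C2 and C3 at the two ends of the three-atom chain, N7 between them, and C6 and C5 of the partner's double bond; at these atoms C2-C6 and C3-C5 form, and C6-C5 and C2-N7 drop to single bonds. Signs aside, the labelled atoms bear 0.11 e less charge at the transition state than at the reactant end of the path. Take 100 steps computed alike whose labelled atoms bear over 0.10 e less charge, signs aside, at the transition state: acetonitrile in the conductor-like model lowers the barrier in 31 of them, leaves it about the same in 36 and raises it in 33; this step is among the 31 with the lower barrier; in SMD acetonitrile lowers this step's barrier.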